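Trust nothing yet, and begin at the reactant end of the path, with the two molecules exactly as drawn: `COCc1ccccn1` and `COCCBr`. The reaction in full, with labels on the reacting atoms, is `COCc1cccc[n:8]1.COC[CH2:6][Br:1]>>COCc1cccc[n+:8]1[CH2:6]COC.[Br-:1]`. As drawn, from left to right, this step is a Menshutkin-type alkylation of an azine at nitrogen by an alkyl halide.

Read the left side atom by atom. The ring holds five carbons and one nitrogen, N8, and the ring carbon next to N8 carries a methoxymethyl group. The open-chain partner runs from a methoxy group through a methylene to a second methylene, C6, and C6 carries the bromine Br1. Neither N8 nor Br1 bears a formal charge on the left.

Now read the right side. N8 carries C6 and a formal positive charge, and Br1 stands alone as an anion with a formal negative charge. The methoxymethyl group stays on its ring carbon. A sceptic counts again: the ring is still six-membered, and both methoxy oxygens keep their two carbons. The reacting carbon C6 keeps its two hydrogens and its link to the neighbouring methylene. So N8-C6 forms and C6-Br1 breaks, and these are the only two bonds that differ between the two sides.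

The drawings stop at connectivity. Distances and energies have to come from the calculation, and their terms come with them. What follows is electronic energy at B3LYP-D3(BJ)/ma-def2-SVP (with p functions on hydrogen) in a conductor-like polarizable continuum model of acetonitrile wherever nothing else is named, with each barrier counted from the complex of the two partners; the geometries were optimised in that medium too. By bond order is meant the Wiberg bond order in the IAO basis, by charge the IAO charge.

Three atoms are at stake: N8, C6 and Br1. What do N8-C6 and C6-Br1 show on the way up to the saddle point? At 24% of the stretch of the path in which the bonds change the electronic energy at B3LYP-D3(BJ)/ma-def2-SVP (with p functions on hydrogen) in a conductor-like polarizable continuum model of acetonitrile is 15.6 kcal/mol above the complex of the two partners, with N8-C6 at 2.43 Å (bond order 0.13), C6-Br1 at 2.31 Å (0.71).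

C6 remains the atom to watch. Where on the path does the transition state lie? The transition state lies at 42% of the stretch of the path in which the bonds change. And how far have the bond changes come there? Judged by how far the bond changes have come at the transition state, 39% on average (under 40% early, over 60% late), the transition state is early; the per cent of the stretch says where it lies on the way, which is another measure. How high does the transition state stand, and at which levels? The climb comes out as a barrier of 17.9 kcal/mol in electronic energy above the complex of the two partners at B3LYP-D3(BJ)/ma-def2-SVP (with p functions on hydrogen) in a conductor-like polarizable continuum model of acetonitrile. Beside it stands a barrier of 23.0 kcal/mol in electronic energy above the complex of the two partners at ωB97M-V/def2-TZVP//B3LYP-D3(BJ)/ma-def2-SVP (with p functions on hydrogen) in a conductor-like polarizable continuum model of acetonitrile. The path runs in one stage.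

Beyond the transition state, what do N8-C6 and C6-Br1 show? At 97% of the stretch of the path in which the bonds change the electronic energy at B3LYP-D3(BJ)/ma-def2-SVP (with p functions on hydrogen) in a conductor-like polarizable continuum model of acetonitrile is 7.0 kcal/mol below the complex of the two partners, with N8-C6 at 1.65 Å (bond order 0.85), C6-Br1 at 3.02 Å (0.04). The point at 97% of that stretch is not the path's end: its energy stands 12.9 kcal/mol above the minimum at the product end of the path. The step as a whole has a reaction energy in electronic energy between the minima at the two ends of the path at B3LYP-D3(BJ)/ma-def2-SVP (with p functions on hydrogen) in a conductor-like polarizable continuum model of acetonitrile that comes to -19.9 kcal/mol.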